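`CC[c:7]1o[cH:4][cH:5][cH:1]1.N#C[C:2]#[C:8]C#N>>CC[C@:7]12O[C@H:4]([CH:5]=[CH:1]1)[C:8](C#N)=[C:2]2C#N`

`CS[c:7]1o[cH:4][cH:5][cH:1]1.N#C[C:2]#[C:8]C#N>>CS[C@@:7]12O[C@@H:4]([CH:5]=[CH:1]1)[C:8](C#N)=[C:2]2C#N`

The pair shown is made of two reactions of a single class: from left to right as drawn, a Diels-Alder reaction with an alkyne as the dienophile each time.

The single change between the two structures is the group on C7: the ethyl member carries an ethyl group there, the methylthio member a methylthio group, bound through its sulfur atom. In each member the left-hand side holds two separate molecules: a furan with that group on C7, whose ring runs from C7 through C1, C5 and C4 to the ring oxygen, and an alkyne whose carbons C2 and C8 each bear a cyano group. The right-hand side holds one molecule. It has two bonds that the left-hand side lacks, C7-C2 and C4-C8, and these close a six-membered ring of C7, C1, C5, C4, C8 and C2, with the ring oxygen bridging C7 and C4. No bond is gone entirely. C7-C1 and C5-C4 each drop to a single bond, C1-C5 rises to a double bond, and C2-C8, triple on the left, is double on the right. The changed group sits directly on C7 on both sides: it stands on an atom whose bonds change, at one end of the new bond C7-C2. On the right-hand side C7 is a bridgehead carbon bonded to the ring oxygen, C1, C2 and that group.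

The four numbers rest on the structures optimised in the gas phase; either member's reaction energy is a difference between the separate, relaxed molecules of the two sides: right-hand side less left-hand side; what is compared throughout is the electronic reaction energy at B3LYP-D3(BJ)/def2-SVP; reaction energies are ranked with their signs, the more negative being the lower, and not ranked at 1.0 kcal/mol or less apart. In the gas phase, -17.2 kcal/mol is computed as the reaction energy of the ethyl member, -16.0 kcal/mol as that of the methylthio member; the two differ by 1.2 kcal/mol, with the ethyl member the lower. The ethyl member's reaction energy in a conductor-like polarizable continuum model of acetonitrile amounts to -20.0 kcal/mol, the methylthio member's to -18.5 kcal/mol: the ethyl member is lower in reaction energy by 1.5 kcal/mol. The difference, the methylthio member's reaction energy less the ethyl member's, is what a formal exchange would cost or give: the methylthio member's reaction forwards together with the ethyl member's backwards. The shifts from the gas phase to the conductor-like model of acetonitrile are -2.8 kcal/mol (the ethyl member) and -2.5 kcal/mol (the methylthio member): the difference goes from +1.2 kcal/mol to +1.5 kcal/mol, a change of 0.3 kcal/mol. In this class, where 67 pairs of 89 reactions are counted, this change of medium shifts a reaction energy by 1.1 kcal/mol and the difference within a pair by 0.4 kcal/mol, median sizes; in eight pairs out of ten the difference changes by at most 0.9 kcal/mol; a lower member can be named in the gas phase in 53 pairs: in the conductor-like model of acetonitrile the same member is lower in 46, the other in none, and the call is too close in 7; that count includes this pair. If the pair is a new one of this class, take the difference as it stands in the gas phase and use that value in the conductor-like model of acetonitrile: eight pairs out of ten stay within 0.9 kcal/mol; the lower member stays the lower in 46 of 53 pairs that can be ranked; the 0.4 kcal/mol of a difference compares with 1.1 kcal/mol for a reaction energy on its own: at least double; what is measured is the change of medium, not the error of the continuum model. This pair: a change of 0.3 kcal/mol in the difference, within the 0.9 kcal/mol that covers eight pairs in ten; the ranking is the same both times: the ethyl member lies lower in the gas phase and in the conductor-like model of acetonitrile.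

How often such an estimate holds was counted on some computed cases of the class; for further cases it may hold less often.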